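Which bonds change in the step `C[CH:3]=[N+:7]=[N-:5].COC(=O)C1=CC(=O)[CH:2]=[CH:9]C1=O>>COC(=O)C1=CC(=O)[C@@H:2]2[N:5]=[N:7][C@@H:3](C)[C@@H:9]2C1=O`, and how high is its barrier?

The ring of atoms in which the bonds change has five members at the transition state: C3, N7 and N5 from the diazo compound, C2 and C9 from the quinone. The diazo compound is an open chain of three atoms. C3 bears a methyl group and one hydrogen and is drawn with a double bond to N7. N7 carries the formal positive charge and is drawn with a double bond to N5, the terminal atom, which carries the formal negative charge. The quinone is a six-membered ring with two carbonyl groups opposite each other and two carbon-carbon double bonds between them. C2 and C9 are the ends of one of these double bonds, and each bears one hydrogen. The other double bond carries the methyl ester group at one end and a hydrogen at the other. C9 is bonded to the carbonyl carbon that also holds the ester-bearing ring atom, whereas C2 is bonded to the second carbonyl carbon, whose other ring neighbour bears a hydrogen. The ester group therefore tells the two ends of C9-C2 apart, and the drawn product says which atom of the chain goes where: C3 ends up on C9 and N5 on C2. So C3-C9 is a new bond and N5-C2 is a new bond, and both belong to the same step. A new ring runs through C2, N5, N7, C3 and C9 in the product and shares C2 and C9 with the six-membered ring. The ring double bond that bears the ester group, both carbonyl groups and the ester itself stand unchanged as drawn. C2, C3 and C9 are drawn as stereocentres in the product, and N5 and N7 remain joined by a double bond as drawn.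

Each number in a solvent rests on single points at the gas-phase geometries, in electronic energy at B3LYP-D3(BJ)/def2-SVP, and is set against the gas phase; the barrier is counted from the complex of the two partners; up to 0.5 kcal/mol counts as about the same. The calculation gives a barrier of 12.7 kcal/mol in the gas phase. In acetonitrile the conductor-like model lowers the barrier by 2.4 kcal/mol and SMD lowers it by 2.3 kcal/mol. The methyl group on C3 and the ester group lie outside the five atoms whose bonds change. In toluene the conductor-like model lowers the barrier by 1.3 kcal/mol and SMD lowers it by 1.0 kcal/mol. In the conductor-like model the barrier comes out 1.1 kcal/mol lower in acetonitrile than in toluene. Charges are IAO charges. The labelled atoms are C3, N7 and N5 of the diazo chain and C2 and C9 of the quinone ring: C3-C9 and N5-C2 form, C3-N7 and C9-C2 each drop to a single bond, and N7-N5 is drawn double on both sides of the reaction. At the transition state the labelled atoms bear 0.20 e less charge, signs aside, than at the reactant end of the path. Of every 100 steps computed alike whose labelled atoms bear over 0.10 e less charge, signs aside, at the transition state, acetonitrile in the conductor-like model lowers the barrier in 31, leaves it about the same in 36 and raises it in 33: this step is one of the 31 with the lower barrier; in SMD acetonitrile lowers this step's barrier.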